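Let us look at the board. In `[CH:3]#[N+:1][S-:9]` C3 carries a hydrogen and is bound to N1, and N1 is bound to S9; in `FC(F)[C:3]#[N+:1][S-:9]` the same C3 carries a difluoromethyl group. The partner for both is `CO[C:5]1=[CH:7]CCCC1=O`, where C5 bears the methoxy group and stands next to the ring carbonyl, while C7 bears a hydrogen. At the C5-C7 double bond we draw two new bonds, C3-C5 and S9-C7, and C5-C7 drops to a single bond while C3-N1 drops from a triple to a double bond. The one change we have made stands on C3, an atom that gains a bond.

What should that group do? The forecaster reasoned that C5 would become a quaternary carbon and that a difluoromethyl group arriving there on C3 would cost energy. It reasoned too that the group would drain density from the dipole and weaken the engagement of the sulfur end with the enone. Any gain from the lowered orbitals of the dipole was expected to be the smaller effect. The forecaster expected both effects to point the same way, with the hydrogen member at the lower barrier. It expected the gap to stay limited, with the group one carbon removed from the forming bond and the electronic effects partly cancelling.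

Now the barriers. What follows is electronic energy at ωB97M-V/def2-TZVP on geometries from B3LYP-D3(BJ)/def2-SVP in the gas phase wherever nothing else is named, with each barrier counted from the separated molecules. The blind forecast that the hydrogen member would have the lower barrier does not hold: the barrier in electronic energy above the separated molecules at ωB97M-V/def2-TZVP//B3LYP-D3(BJ)/def2-SVP in the gas phase for the hydrogen member, 10.1 kcal/mol, is higher than that for the difluoromethyl member, 8.1 kcal/mol. On the separation between the two members, the blind forecast of 1.5 kcal/mol for the gap by which the hydrogen member would lie below the other, both barriers taken in electronic energy above the separated molecules at ωB97M-V/def2-TZVP//B3LYP-D3(BJ)/def2-SVP in the gas phase, came out 3.5 kcal/mol too large. Read from one member to the other, the barrier in electronic energy above the separated molecules at ωB97M-V/def2-TZVP//B3LYP-D3(BJ)/def2-SVP in the gas phase of the difluoromethyl member lies 2.0 kcal/mol below that of the hydrogen member.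

We turn to each transition state, taking C3-C5 at the changed atom and then S9-C7. The bond orders are of Wiberg's kind, in the IAO basis, at B3LYP-D3(BJ)/def2-SVP. The two members are about the same in the C3-C5 distance, the S9-C7 distance, the mean share of their change in bond order that the two forming bonds have made and the synchronicity, all at the transition state. Where do the two saddle points stand on the path? The transition state is early in both members. The step ends at `CO[C@@]12C=NS[C@@H]1CCCC2=O` and `CO[C@@]12C(=O)CCC[C@@H]1SN=C2C(F)F`, and for these two the reaction energy in electronic energy between the separate, relaxed molecules of the two sides at ωB97M-V/def2-TZVP//B3LYP-D3(BJ)/def2-SVP in the gas phase for the hydrogen member, -44.3 kcal/mol, is higher than that for the difluoromethyl member, -49.9 kcal/mol. We close with the two barriers once more, where the barrier in electronic energy above the separated molecules at B3LYP-D3(BJ)/def2-SVP in the gas phase for the difluoromethyl member, 2.2 kcal/mol, is lower than that for the hydrogen member, 5.0 kcal/mol.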